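Two groups stand next to the reacting atoms in `NC(=O)/C=[N:6]\C=[CH2:4]>>[H]/[C-:4]=C/[NH+:6]=C\C(N)=O`: a vinyl group, whose terminal carbon is C4, and an imine unit, whose nitrogen is N6. The class of this step gathers steps that start from one molecule, drawn from two public data sets and recomputed at one level, in each of which, as here, a hydrogen-nitrogen bond forms and a carbon-hydrogen bond breaks. In the steps of one class the same bonds change and the same ones share an atom; the members have at most 9 non-hydrogen atoms.

What is the reactant? It is one open chain of heavy atoms. An amide group has its carbonyl carbon joined to a carbon bearing one hydrogen, and that carbon is double-bonded to N6. N6 has a single bond to the vinyl group, whose inner carbon bears one hydrogen and is double-bonded to C4. C4 is a methylene end with two hydrogens, one of them H4. Every atom of the reactant is drawn without a formal charge.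

Which bonds change? C4 and N6 are both bonded to the inner vinyl carbon, which links them. H4 is bonded to C4 in the reactant and to N6 in the product: C4-H4 breaks and N6-H4 forms.

What is new in the product? N6 now bears the former H4 and a formal positive charge, while C4 bears a single hydrogen and a formal negative charge. The two charges cancel, and the molecule as a whole is neutral.

Both barriers count from the minimum at the reactant end of the path, at B3LYP-D3(BJ)/def2-SVP in the gas phase, with geometries and harmonic frequencies of that level; in this class one molecule passes through the saddle point. Vibrations keep half a quantum each even at absolute zero: the zero-point energy; its change on the way to the saddle point goes into the barrier. A correction of -3.3 kcal/mol leads from this step's barrier of 65.7 kcal/mol in electronic energy to 62.4 kcal/mol with zero-point energy. Over 197 counted steps of the class: a median correction of -3.7 kcal/mol, -4.3 kcal/mol to -3.2 kcal/mol for four in five; this step's correction lies inside that range. For a further step of the class: its electronic barrier less 3.7 kcal/mol, margin 0.6 kcal/mol: enough in at least four of five counted steps. The rule's answer for this step is 62.0 kcal/mol, the calculated barrier 62.4 kcal/mol; they part by 0.4 kcal/mol: inside the margin.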